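The step under discussion is `CC/[CH:4]=[N+:5](/C)[CH2-:8].Cl[C:6]#[CH:1]>>CC[C@@H:4]1[N:5](C)[CH2:8][CH:1]=[C:6]1Cl`. In `CC/[CH:4]=[N+:5](/C)[CH2-:8]` the reacting atoms form a chain of three: C4, N5 and C8. C4 carries an ethyl group and one hydrogen, and it is drawn with a double bond to N5. N5 bears the formal positive charge and a methyl group. C8 is a methylene end, joined to N5 by a single bond and bearing the formal negative charge. In `Cl[C:6]#[CH:1]` the two reacting atoms are the ends of a triple bond: C6 carries the chlorine and C1 carries the hydrogen.

The drawing joins C4 to C6 and C8 to C1, so the carbon with the ethyl group meets the carbon with the chlorine, and the methylene end meets the carbon with the hydrogen. Two bonds form, C4-C6 and C8-C1. C4-N5 drops to a single bond, and the right side of the arrow shows C6-C1 as a double bond. The chlorine stays on C6, the ethyl group on C4 and the methyl group on N5. C1 keeps its hydrogen and C8 its two hydrogens. In the drawing, N5 ends as a neutral ring nitrogen bonded to C4, C8 and its methyl group. The product `CC[C@H]1C(Cl)=CCN1C` is drawn with a five-membered ring that holds one nitrogen.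

The step drawn here, read from left to right, is a 1,3-dipolar cycloaddition of an azomethine ylide to an alkyne.

Throughout, unless something else is named, barriers are counted from the complex of the two partners and given in electronic energy, in the gas phase, at B3LYP-D3(BJ)/def2-SVP. In addition, the charges are IAO charges and the bond orders are of Wiberg's kind, in the IAO basis. The drawing gives the atoms and bonds at the two ends of the step and leaves the path between them open.

Where along that path does the transition state lie? 17% of the stretch of the path in which the bonds change lies before the transition state. How high does it stand? The calculation gives a barrier that comes to 2.5 kcal/mol above the complex of the two partners, in electronic energy at B3LYP-D3(BJ)/def2-SVP in the gas phase. Alongside it stands a barrier that comes to 3.8 kcal/mol above the complex of the two partners, in electronic energy at ωB97M-V/def2-TZVP//B3LYP-D3(BJ)/def2-SVP in the gas phase. Is the transition state early or late? Early or late is judged here by the bond orders: on average the two forming bonds have come 14% of their way at the transition state (early under 40%, late over 60%), which makes it early; the place on the way, in per cent of the stretch, is a second measure. The path has a single stage.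

The atoms to watch from here on are C4 and C6 on one side, C8 and C1 on the other. 50% of the way along the stretch of the path in which the bonds change, the electronic energy at B3LYP-D3(BJ)/def2-SVP in the gas phase lies 12.3 kcal/mol below the complex of the two partners; C4-C6 measures 2.03 Å (bond order 0.62), C8-C1 measures 2.34 Å (0.53). C4-C6 and C8-C1 are the bonds to read again at the next point. 99% of the way along that stretch, the energy lies at -74.2 kcal/mol; C4-C6 measures 1.55 Å (bond order 0.96), C8-C1 measures 1.64 Å (0.95).

The point at 99% of that stretch is not the path's end: its energy stands 13.2 kcal/mol above the minimum at the product end of the path. The step has a reaction energy of -87.4 kcal/mol between the minima at the two ends of the path, in electronic energy at B3LYP-D3(BJ)/def2-SVP in the gas phase.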